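Student: When the peracid hands its oxygen to this enal, which bonds go in what sequence, and how high is the hill?

Let us begin with what is drawn. The enal is `O=C/[CH:9]=[CH:4]/c1ccco1`. Its alkene carbons are C9 and C4. C9 carries the aldehyde group, and C4 carries the furyl ring, a five-membered ring with one oxygen. The peracid is `C[C:10](=[O:2])[O:6][OH:3]`. Its terminal oxygen O3 bears H3 and is joined to O6, which in turn sits on the carbonyl carbon C10; O2 is the carbonyl oxygen. The products are the epoxide `O=C[C@H:9]1[C@H:4](c2ccco2)[O:3]1` and acetic acid `C[C:10]([OH:2])=[O:6]`. Reading one side against the other, C9-O3 forms and C4-O3 forms, which closes the three-membered ring. O3-O6 breaks and O3-H3 breaks, while H3-O2 forms. As drawn, C9-C4 and C10-O2 drop to single bonds, and C10-O6 rises to a double bond. The transition state located has the aldehyde carbonyl group s-trans to the reacting C9-C4 double bond.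

Before any number, here is what a forecaster who saw only these structures made of them. The forecaster reasoned that the oxygen would be delivered to the alkene while the oxygen-oxygen bond gives way and the hydrogen moves over, all through a single saddle, so the path should run in one stage. It expected the proton to stay on O3 until the oxygen-oxygen bond was largely gone, so C9-O3 should change before O3-H3. The forecaster thought the aldehyde would make the alkene a poorer nucleophile and that the furyl ring would partly make up for this, so the barrier should lie somewhat above that of a simple alkene. The forecaster pictured a stretched oxygen-oxygen bond and partly made carbon-oxygen bonds at the saddle, and it guessed a central transition state.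

Now we walk the path. Two conventions come in here: by bond order is meant the Wiberg bond order in the IAO basis, by charge the IAO charge, and energies are given in electronic energy at B3LYP-D3(BJ)/def2-SVP in the gas phase, unless something else is named, and a barrier is counted from the complex of the two partners.

On the way up, look at how O3 stands between its old neighbour O6 and the two alkene carbons, and check where H3 sits. 25% into the stretch of the path in which the bonds change, the electronic energy at B3LYP-D3(BJ)/def2-SVP in the gas phase stands at 21.3 kcal/mol above the complex of the two partners; C9-O3 is 2.03 Å long (bond order 0.27), C4-O3 is 2.34 Å long (0.14), H3-O2 is 1.61 Å long (0.15), O3-H3 is 1.01 Å long (0.71), O3-O6 is 1.78 Å long (0.61).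

Where does the top lie? The transition state comes at 35% of the stretch of the path in which the bonds change. Its height in the calculation is a 22.6 kcal/mol barrier in electronic energy above the complex of the two partners at B3LYP-D3(BJ)/def2-SVP in the gas phase. A single-point energy on the same geometry gives a 33.0 kcal/mol barrier in electronic energy above the complex of the two partners at ωB97M-V/def2-TZVP//B3LYP-D3(BJ)/def2-SVP in the gas phase. On the height, the blind forecast of 18.0 kcal/mol for the barrier in electronic energy above the complex of the two partners at B3LYP-D3(BJ)/def2-SVP in the gas phase lies 4.6 kcal/mol under the calculated value. As to the position of the saddle, the blind forecast that the transition state would be central does not hold: judged by how far the bond changes have come, the transition state is early.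

Do the two carbon-oxygen bonds keep pace? Along the path C4-O3 lags behind C9-O3. And the proton's two bonds? Along the path H3-O2 and O3-H3 change together. Relative to the peroxide bond, along the path O3-O6 changes before O3-H3. The blind forecast that C9-O3 would change before O3-H3 along the path holds: along the path C9-O3 changes before O3-H3.

Next, go to the product end and look at the same five bonds again, especially at C4-O3 and at H3. 97% into the stretch of the path in which the bonds change, the electronic energy at B3LYP-D3(BJ)/def2-SVP in the gas phase stands at 18.8 kcal/mol below the complex of the two partners; C9-O3 is 1.40 Å long (bond order 0.94), C4-O3 is 1.72 Å long (0.71), H3-O2 is 0.99 Å long (0.72), O3-H3 is 1.62 Å long (0.14), O3-O6 is 2.44 Å long (0.02).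

One question remains, the number of stages on the path: the blind forecast that the path would run in one stage holds: the path has a single stage.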